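The forecaster could see the structures and the bonds that change, along with the level of theory and the medium; the calculation's numbers stayed hidden from it. The step as drawn is `C/[CH:4]=[CH:3]/Br.N#Cc1ccc([C:7](=[O:8])[O:5][OH:10])cc1>>C[C@H:4]1[C@H:3](Br)[O:10]1.N#Cc1ccc([C:7]([OH:8])=[O:5])cc1`. As drawn, from left to right, this step is an epoxidation of an alkene by a peracid (the Prilezhaev reaction). Partner A is `C/[CH:4]=[CH:3]/Br`, which bears C3 and C4, and partner B is `N#Cc1ccc([C:7](=[O:8])[O:5][OH:10])cc1`, which bears O5, H10, C7, O8 and O10.

What can be read off the drawing? In partner A a double bond joins C3 and C4; C3 bears the bromine and C4 the methyl group. The ring of partner B carries a cyano group, and opposite it stands C7, which is double-bonded to O8 and single-bonded to O5. O5 is joined to O10, and O10 bears H10. From left to right, C4-O10, C3-O10 and H10-O8 form, while O10-H10 and O10-O5 break. C4-C3 drops to a single bond, C7-O8 drops to a single bond, and O5-C7 rises to a double bond.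

How high should the barrier be? The forecaster reasoned that the bromine on C3 would make the double bond less nucleophilic. It reasoned that the methyl group on C4 would help the attack a little. The forecaster thought that the cyano group would make the peracid more electrophilic and partly offset the bromine. It assumed that the gas phase would offer no help to a polarised transition state. The forecaster judged that the barrier would be somewhat higher than for an electron-rich alkene.

How long should the changing bonds be at the transition state? The forecaster reasoned that the bromine would polarise the alkene and keep C3-O10 long. It expected O10-O5 to be stretched and only partly broken.

Where on the path should the transition state lie? The forecaster pictured forming bonds that would still be long and a breaking bond that would be moderately stretched. It concluded that the transition state would be central.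

Now the calculation, one question at a time, and the climb comes up at once. Unless the sentence names something else, read every energy as electronic energy at ωB97M-V/def2-TZVP on geometries from B3LYP-D3(BJ)/def2-SVP in the gas phase and every barrier as measured from the separated molecules. For this step the calculation arrives at a barrier that comes to 23.8 kcal/mol in electronic energy above the separated molecules at ωB97M-V/def2-TZVP//B3LYP-D3(BJ)/def2-SVP in the gas phase. The blind forecast of 16.0 kcal/mol for the barrier in electronic energy above the separated molecules at ωB97M-V/def2-TZVP//B3LYP-D3(BJ)/def2-SVP in the gas phase came out 7.8 kcal/mol too low. Beyond the saddle point comes a reaction energy that comes to -52.7 kcal/mol in electronic energy between the separate, relaxed molecules of the two sides at ωB97M-V/def2-TZVP//B3LYP-D3(BJ)/def2-SVP in the gas phase.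

Which way does charge move between the partners? Bond orders are Wiberg bond orders in the IAO basis and charges are IAO charges, at B3LYP-D3(BJ)/def2-SVP. The frontier orbitals are the place to begin: the computed molecules offer the HOMO of partner A at -6.7 eV at B3LYP-D3(BJ)/def2-SVP and the LUMO of partner B at -2.8 eV at B3LYP-D3(BJ)/def2-SVP. The gap from the HOMO of partner A to the LUMO of partner B at B3LYP-D3(BJ)/def2-SVP, 3.9 eV, is smaller than the gap from the HOMO of partner B to the LUMO of partner A at B3LYP-D3(BJ)/def2-SVP, 7.8 eV. Partner A has given up 0.34 e of charge at the transition state, and partner B has taken up 0.34 e of charge at the transition state.

What does the optimised saddle point look like? The new bond to the bromine-bearing carbon comes out with a C3-O10 distance of 2.21 Å at the transition state. The forecast of 2.20 Å for C3-O10 came out 0.01 Å too short, which counts as a hit. Between the two oxygens the path opens with an O10-O5 distance of 1.42 Å at the reactant end of the path and arrives at an O10-O5 distance of 1.83 Å at the transition state. The forecast of 1.85 Å for O10-O5 came out 0.02 Å too long, which counts as a hit. The bond to the methyl-bearing carbon is the next to ask about. C4-O10 at the transition state, 1.97 Å, is shorter than C3-O10, 2.21 Å. Then the hydrogen. O10-H10 at the transition state, 1.01 Å, is shorter than H10-O8, 1.63 Å.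

What do the bond orders add at that geometry? The bond order of C3-O10 at the transition state, 0.25, is smaller than that of C4-O10, 0.35, and the bond order of O10-O5 at the transition state, 0.51, is smaller than that of O10-H10, 0.71. The double bond of partner A keeps a C4-C3 bond order of 1.49 at the transition state. Around C7 the calculation has an O5-C7 bond order of 1.31 beside a C7-O8 bond order of 1.56.

What moves as the system crosses the saddle point? The structure has a single imaginary frequency of 441i cm-1, and the path has a single stage. Of the stretching of the several forming and breaking bonds in the imaginary mode, C4-O10 makes up 39%. Of the stretching of the several forming and breaking bonds in the imaginary mode, O10-O5 makes up 32%. Of the stretching of the several forming and breaking bonds in the imaginary mode, C3-O10 makes up 26%.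

How far has each bond come at the saddle point? Bond by bond, O10-O5 stands at 48% of its change in bond order at the transition state, C4-O10 stands at 39% of its change in bond order and C3-O10 stands at 25% of its change in bond order. On the hydrogen's side, H10-O8 stands at 14% of its change in bond order, and O10-H10 stands at 10% of its change in bond order. The several forming and breaking bonds have made 27% of their change in bond order on average, with a synchronicity of 0.70 at the transition state. In sequence, along the path C4-O10 changes before C3-O10, and along the path H10-O8 and O10-H10 change together. The blind forecast that the transition state would be central does not hold: this is an early transition state.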